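`COC(OC)[C:9]#[N+:6][N-:3][CH:5]=[C:7](C)[CH3:8]`

A: H8-C9 has to form and H8-C8 has to break in `COC(OC)[C:9]#[N+:6][N-:3][CH:5]=[C:7](C)[CH3:8]>>COC(OC)/[CH:9]=[N:6]/[N:3]=[CH:5]\[C:7](C)=[CH2:8]`.

B: What else changes in the drawing?

A: C8 is a methyl carbon on C7. C8-C7 rises to a double bond, C7-C5 drops to a single bond and C5-N3 rises to a double bond. N6-C9 is drawn triple on the left and double on the right.

B: H8 moves from C8 to C9, with C7, C5, N3 and N6 between them. What do we call this step?

A: The step drawn here, read from left to right, is a [1,6] shift of hydrogen from a methyl group, cis to the dipole on the far carbon of the vinyl group, to the nitrile carbon of an N-vinyl nitrile imine, giving an azine. This shift is one of two rival steps of this nitrile imine, and this calculation does not show it to beat the other, ring closure to a 4H-pyrazole.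

B: How high is the barrier of this step? Does the number stay put when the kind of energy changes? And from where is it counted?

A: Start from the saddle point. Unless something else is named, an energy here is an electronic energy at ωB97M-V/def2-TZVP on geometries from B3LYP-D3(BJ)/def2-SVP in the gas phase and a barrier is counted from the reactant at its lowest located minimum. It carries a barrier of 24.9 kcal/mol at ωB97M-V/def2-TZVP//B3LYP-D3(BJ)/def2-SVP in the gas phase, in electronic energy, above the reactant at its lowest located minimum.

B: Now the vibrations.

A: Zero-point energy is the vibrational energy that remains in a molecule's ground vibrational state. With it, the step has a barrier of 22.3 kcal/mol at ωB97M-V/def2-TZVP//B3LYP-D3(BJ)/def2-SVP in the gas phase, in electronic energy with zero-point energy, above the reactant at its lowest located minimum.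

B: And the next kind of energy, enthalpy?

A: There the calculation finds a barrier of 21.5 kcal/mol at ωB97M-V/def2-TZVP//B3LYP-D3(BJ)/def2-SVP in the gas phase, in enthalpy, above the reactant at its lowest located minimum.

B: Free energy?

A: The saddle point then stands at a barrier of 23.7 kcal/mol at ωB97M-V/def2-TZVP//B3LYP-D3(BJ)/def2-SVP in the gas phase, in free energy (harmonic, 1 atm), above the reactant at its lowest located minimum.

B: What happens with the low modes?

A: Their treatment yields a barrier of 23.3 kcal/mol at ωB97M-V/def2-TZVP//B3LYP-D3(BJ)/def2-SVP in the gas phase, in free energy (low modes after Grimme, 1 atm), above the reactant at its lowest located minimum.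

B: And the standard state?

A: For the harmonic treatment, the count is a barrier of 23.7 kcal/mol at ωB97M-V/def2-TZVP//B3LYP-D3(BJ)/def2-SVP in the gas phase, in free energy (harmonic, 1 M), above the reactant at its lowest located minimum. For the treatment of the low modes, it is a barrier of 23.3 kcal/mol at ωB97M-V/def2-TZVP//B3LYP-D3(BJ)/def2-SVP in the gas phase, in free energy (low modes after Grimme, 1 M), above the reactant at its lowest located minimum.

B: What do these corrections amount to at the level that supplied the geometries?

A: At B3LYP-D3(BJ)/def2-SVP in the gas phase, electronic energy with zero-point energy in place of electronic energy lowers the barrier, counted from the reactant at its lowest located minimum, by 2.6 kcal/mol. At B3LYP-D3(BJ)/def2-SVP in the gas phase, free energy (harmonic, 1 atm) in place of electronic energy lowers the barrier, counted from the reactant at its lowest located minimum, by 1.2 kcal/mol.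

B: Where else can the count start?

A: The path has a minimum of its own at its reactant end. Counted from there, the saddle point carries a barrier of 21.9 kcal/mol at ωB97M-V/def2-TZVP//B3LYP-D3(BJ)/def2-SVP in the gas phase, in electronic energy, above the minimum at the reactant end of the path.

B: Where does the step lead?

A: The step has a reaction energy of -26.1 kcal/mol at ωB97M-V/def2-TZVP//B3LYP-D3(BJ)/def2-SVP in the gas phase, in electronic energy, between the minima at the two ends of the path. The same path has a reaction energy of -21.4 kcal/mol at B3LYP-D3(BJ)/def2-SVP in the gas phase, in electronic energy, between the minima at the two ends of the path.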